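Let us begin with what the forecaster could see: the two structures, the bonds that change, the level, the medium and the question asked. It could see no number of the calculation, so it had no energy, no length and no orbital to go on.

You have the same view, so look at the reaction as drawn: `C/[N+:2]([CH2-:8])=[CH:9]\C.C[C:3](C)=[CH:4]OC(F)(F)F>>C[N:2]1[CH2:8][C@@H:4](OC(F)(F)F)[C:3](C)(C)[C@@H:9]1C`.

As drawn, from left to right, this step is a 1,3-dipolar cycloaddition of an azomethine ylide to an alkene.

Partner A is `[CH2-:8]/[N+:2](C)=[CH:9]/C`, which bears N2, C8 and C9, and partner B is `C[C:3](C)=[CH:4]OC(F)(F)F`, which bears C3 and C4.

Now read the labels with me. N2 carries a methyl group and the formal positive charge. It is double-bonded to C9, which bears a methyl group, and it is joined to C8, which carries the formal negative charge. In the other molecule, C3 carries two methyl groups and C4 carries the trifluoromethoxy group. Two bonds form, C9-C3 and C8-C4, and the product has a five-membered ring.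

What did the forecaster make of these structures? The forecaster reasoned that the electronic match would be poor, with an electron-rich dipole meeting an alkene made electron-rich through its oxygen. It thought that the quaternary centre forming at C3 and the methyl group on C9 would add to the cost. The forecaster expected C8-C4 to run ahead, and it expected C9-C3 to stay clearly longer. The forecaster expected a further cost in free energy from bringing two molecules together. It concluded that these costs should raise the barrier noticeably. The forecaster judged that the transition state would be central, with both bonds still longer than in the ring.

Now turn to the calculation, which locates a saddle point with a single imaginary frequency of 249i cm-1. Take the contact at C3: the optimised structure has C9-C3 at 2.53 Å at the transition state, and the forecast of 2.55 Å for C9-C3 is 0.02 Å longer than the calculated value and counts as a hit. Then comes the contact at C4, where you find C8-C4 at 2.47 Å, and the forecast of 2.15 Å for C8-C4 is 0.32 Å shorter than the calculated value. The finished ring has C9-C3 at 1.58 Å at the product end of the path and C8-C4 at 1.54 Å.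

For the bonding itself, the charges are IAO charges and the bond orders are of Wiberg's kind, in the IAO basis, at B3LYP-D3(BJ)/def2-SVP. How far have the two new bonds come? The saddle point has C9-C3 with a bond order of 0.21 at the transition state and C8-C4 with a bond order of 0.23. Within the partners you find C9-N2 with a bond order of 1.32, C3-C4 with a bond order of 1.61 and C8-N2 with a bond order of 1.33. C9-C3 stands at 21% of its change in bond order, and C8-C4 stands at 22% of its change in bond order. At the transition state, C8-C4 and C9-C3 are about equally far along. The calculation assigns a synchronicity of 0.98 at the transition state. The two forming bonds have made 22% of their change in bond order on average at the transition state. As to the place of the saddle point along the path, the blind forecast that the transition state would be central does not hold: this is an early transition state.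

Which way does charge move? Partner A has given up 0.15 e of charge at the transition state, and partner B has taken up 0.15 e of charge at the transition state. And which orbital pair lies closer? The gap from the HOMO of partner A to the LUMO of partner B at B3LYP-D3(BJ)/def2-SVP, 4.1 eV, is smaller than the gap from the HOMO of partner B to the LUMO of partner A at B3LYP-D3(BJ)/def2-SVP, 6.9 eV.

Now for the energies. Energies are given in free energy (harmonic, 1 atm) at ωB97M-V/def2-TZVP//B3LYP-D3(BJ)/def2-SVP in the gas phase and a barrier is counted from the separated molecules, unless something else is named. What does it cost to bend each partner? The electronic distortion energy of partner B at B3LYP-D3(BJ)/def2-SVP in the gas phase, 6.8 kcal/mol, is larger than that of partner A, 4.4 kcal/mol. Against that stands an electronic interaction energy of -15.2 kcal/mol between the two distorted partners at the transition state at B3LYP-D3(BJ)/def2-SVP in the gas phase. Over the whole step, the calculation arrives at a -57.1 kcal/mol reaction energy at ωB97M-V/def2-TZVP//B3LYP-D3(BJ)/def2-SVP in the gas phase, in free energy (harmonic, 1 atm), between the separate, relaxed molecules of the two sides.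

How high is the climb? The barrier in free energy (harmonic, 1 atm) above the separated molecules in the gas phase, always with the saddle point and the minima on both sides as optimised at B3LYP-D3(BJ)/def2-SVP, comes to 12.2 kcal/mol at B3LYP-D3(BJ)/def2-SVP, 22.0 kcal/mol at B3LYP/6-31G(d), 11.6 kcal/mol at B3LYP-D3(BJ)/6-31G(d), 16.5 kcal/mol at ωB97X-D/def2-TZVP and 15.0 kcal/mol at ωB97M-V/def2-TZVP. The blind forecast of 28.0 kcal/mol for the barrier in free energy (harmonic, 1 atm) above the separated molecules at ωB97M-V/def2-TZVP//B3LYP-D3(BJ)/def2-SVP in the gas phase lies 13.0 kcal/mol over the calculated value.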